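The forecaster could see the drawn structures, the list of bonds that change, and nothing of the calculation: no length, no bond order, no energy. The reactant is `N[O:2][C:3](=O)C[CH2:8]O`, and the products are `O=[C:3]1C[CH:8]1O` and `N[OH:2]`.

What do the drawings alone say? In the reactant C8 carries H8 and a hydroxyl group, and C3 is the carbonyl carbon bonded to O2. In the products C8-C3 is a new bond that closes a three-membered ring, O2-H8 is a new bond in the second product, C8-H8 breaks and C3-O2 breaks. The reacting atoms C8, H8, O2 and C3 make a ring of four atoms at the saddle point.

How high did the forecaster think the barrier would be? The forecaster reasoned that a cramped four-centre arrangement, in which a bond from carbon to hydrogen is given up while a small ring closes, should cost a great deal. It thought that the hydroxyl group on C8 could stabilise charge or radical character developing there, and that the amino-substituted oxygen should leave reasonably well. Both features were expected to take something off the barrier.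

What look did it give the transition state? The forecaster judged the product side to be much the poorer in energy, and it concluded that the saddle point should resemble the products. The bond from C3 to O2 was expected to be largely gone and strongly stretched. The forecaster pictured the hydrogen as caught in transfer, and it expected H8 to sit closer to O2 than to C8 without having arrived.

The RGD1 data set reports no path followed from this saddle point at a DFT level; it assigned the saddle point to this reaction with a trained classifier. The saddle point and the energies are the set's: electronic energies at B3LYP-D3/TZVP in the gas phase, each side as the set optimised it, each molecule on its own. Ours, at B3LYP-D3(BJ)/def2-SVP on the set's geometries, are the bond orders (Wiberg, IAO basis) and the IAO charges.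

Where does the hydrogen stand? The optimised saddle point has an O2-H8 distance of 1.07 Å at the transition state, beside a C8-H8 distance of 1.74 Å. The forecast of 1.25 Å for O2-H8 was 0.18 Å too long.

And the leaving oxygen? The same structure shows a C3-O2 distance of 1.91 Å, with a C8-C3 distance of 2.04 Å for the ring-closing contact. For this length, the forecast of 2.10 Å for C3-O2 was 0.19 Å too long.

How far has each bond come? Among the breaking bonds, C8-H8 has made 75% of its change in bond order, and C3-O2 has made 60% of its change in bond order. Among the forming bonds, O2-H8 has made 68% of its change in bond order, and C8-C3 has made 32% of its change in bond order. Over all of them, the four forming and breaking bonds have made 59% of their change in bond order on average. On the position of the saddle point: the blind forecast that the transition state would be late does not hold: the transition state is central.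

How do the energies come out? The calculation finds a reaction energy that comes to 63.4 kcal/mol. For the way back there is a reverse barrier above the separate products that comes to 34.4 kcal/mol. The forward climb is a barrier above the reactant that comes to 97.8 kcal/mol. Against that value, the blind forecast of 92.0 kcal/mol for the barrier was 5.8 kcal/mol too low.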